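Start with what sits on the reacting atoms. The azide `N#CC[N:1]=[N+:6]=[N-:9]` carries a cyanomethyl group on N1, with N6 in the middle and N9 at the open end. The alkyne `C[Si](C)(C)CC[C:3]#[CH:5]` is terminal: C5 bears a hydrogen, and C3 bears a two-carbon chain that ends in a trimethylsilyl group. The whole step as drawn is `N#CC[N:1]=[N+:6]=[N-:9].C[Si](C)(C)CC[C:3]#[CH:5]>>C[Si](C)(C)CC[c:3]1[n:9][n:6][n:1](CC#N)[cH:5]1`. Two bonds form, N1-C5 and N9-C3. The product `C[Si](C)(C)CC[c:3]1[cH:5][n:1](CC#N)[n:6][n:9]1` is a five-membered ring of three nitrogens and two carbons. The chain stays on C3 and the cyanomethyl group stays on N1, with C5 between them in the ring.

As drawn, from left to right, this step is a 1,3-dipolar cycloaddition of an azide to an alkyne.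

The forecaster judged neither partner to be strongly activated. It thought the silyl group too remote to matter electronically. The cyano group was thought to be a mild influence on the azide, one carbon removed from N1. The forecaster assumed large frontier-orbital gaps, and it expected a barrier of the usual size for an unactivated thermal reaction of this type. The forecaster reasoned that trading a triple bond and an azide for a ring with two strong new bonds would release energy, and that the substituents would matter little.

How high is the climb? Unless something else is named, barriers are counted from the separated molecules and given in electronic energy, in the gas phase, at ωB97M-V/def2-TZVP//B3LYP-D3(BJ)/def2-SVP. The calculation finds an 18.6 kcal/mol barrier at ωB97M-V/def2-TZVP//B3LYP-D3(BJ)/def2-SVP in the gas phase, in electronic energy, above the separated molecules. The blind forecast of 25.0 kcal/mol for the barrier in electronic energy above the separated molecules at ωB97M-V/def2-TZVP//B3LYP-D3(BJ)/def2-SVP in the gas phase lies 6.4 kcal/mol over the calculated value.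

The same saddle point can be counted from another place. From there the climb comes to a 23.7 kcal/mol barrier at ωB97M-V/def2-TZVP//B3LYP-D3(BJ)/def2-SVP in the gas phase, in electronic energy, above the complex of the two partners. The distance between the two zeros can be read at the method that made the geometries. Counted from the complex of the two partners the barrier in electronic energy at B3LYP-D3(BJ)/def2-SVP in the gas phase is 7.2 kcal/mol higher than counted from the separated molecules. The depth of the complex is no sharp number here: in a double-zeta basis close partners borrow each other's basis functions, and that lowers both the complex and the transition state by a few kcal/mol against the separated molecules.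

Now keep the geometries and change only the method. The barrier in electronic energy above the separated molecules in the gas phase, always with the saddle point and the minima on both sides as optimised at B3LYP-D3(BJ)/def2-SVP, comes to 12.3 kcal/mol at B3LYP-D3(BJ)/def2-SVP, 18.5 kcal/mol at M06-2X/6-311+G(d,p), 12.5 kcal/mol at PBE0-D3(BJ)/def2-SVP, 15.9 kcal/mol at PBE0-D3(BJ)/def2-TZVP and 18.6 kcal/mol at ωB97M-V/def2-TZVP. Going through them one at a time, with B3LYP-D3(BJ)/def2-SVP as the reference, PBE0-D3(BJ)/def2-SVP//B3LYP-D3(BJ)/def2-SVP moves the barrier, counted from the separated molecules, by no more than 0.2 kcal/mol, in electronic energy in the gas phase: the two values count as about the same. Next, with B3LYP-D3(BJ)/def2-SVP as the reference, PBE0-D3(BJ)/def2-TZVP//B3LYP-D3(BJ)/def2-SVP gives a barrier, counted from the separated molecules, that is 3.6 kcal/mol higher, in electronic energy in the gas phase. For the third, with B3LYP-D3(BJ)/def2-SVP as the reference, M06-2X/6-311+G(d,p)//B3LYP-D3(BJ)/def2-SVP gives a barrier, counted from the separated molecules, that is 6.2 kcal/mol higher, in electronic energy in the gas phase.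

The surrounding medium comes last. The barrier, counted from the separated molecules, rises by 2.1 kcal/mol on the way from the gas phase into a conductor-like polarizable continuum model of acetonitrile, at B3LYP-D3(BJ)/def2-SVP, in electronic energy. With the other model, the barrier, counted from the separated molecules, moves by 0.6 kcal/mol on the way from the gas phase into the SMD (solvation model based on density) continuum model of acetonitrile, at B3LYP-D3(BJ)/def2-SVP, in electronic energy: the two values count as about the same. Turning to toluene, the barrier, counted from the separated molecules, rises by 1.2 kcal/mol on the way from the gas phase into a conductor-like polarizable continuum model of toluene, at B3LYP-D3(BJ)/def2-SVP, in electronic energy. Its second model adds this: the barrier, counted from the separated molecules, moves by 0.6 kcal/mol on the way from the gas phase into the SMD (solvation model based on density) continuum model of toluene, at B3LYP-D3(BJ)/def2-SVP, in electronic energy: the two values count as about the same.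

Where does the step lead? The step has a -69.2 kcal/mol reaction energy at ωB97M-V/def2-TZVP//B3LYP-D3(BJ)/def2-SVP in the gas phase, in electronic energy, between the minima at the two ends of the path. Its path also shows a -68.0 kcal/mol reaction energy at B3LYP-D3(BJ)/def2-SVP in the gas phase, in electronic energy, between the minima at the two ends of the path. The two sides have a -74.7 kcal/mol reaction energy at ωB97M-V/def2-TZVP//B3LYP-D3(BJ)/def2-SVP in the gas phase, in electronic energy, between the separate, relaxed molecules of the two sides. The blind forecast of -60.0 kcal/mol for the reaction energy in electronic energy between the separate, relaxed molecules of the two sides at ωB97M-V/def2-TZVP//B3LYP-D3(BJ)/def2-SVP in the gas phase lies 14.7 kcal/mol over the calculated value.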